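The bonds to be made and broken are read from the labelled structures of the reaction, `COC[C:5]([C-:3](S(C)(=O)=O)[N+:1](C)=[CH2:9])=[O:8]>>COC[C:5]1=[C:3](S(C)(=O)=O)[N:1](C)[CH2:9][O:8]1`. As drawn, from left to right, this step is a ring closure of an acyl azomethine ylide to a 4-oxazoline. The drawing calls for one new bond, C9-O8, between the methylene carbon on nitrogen and the carbonyl oxygen, and it marks no bond as broken outright. In the drawing, C5-O8 drops to a single bond, N1-C9 drops to a single bond, and C3-C5 rises to a double bond. The reactant is an open chain with formal charges of opposite sign on neighbouring atoms: C3 bears the negative charge and N1 the positive one. C3 carries three substituents: N1, C5 and a methylsulfonyl group, whose sulfur is bonded directly to C3. N1 carries a methyl group in addition to C3 and C9, and C9 is a terminal methylene carbon with two hydrogens. C5, the carbonyl carbon, bears a methoxymethyl group. The product is neutral as drawn, and its five-membered ring contains O8, C5, C3, N1 and C9 in that sequence. Barriers are heights above the reactant at its lowest located minimum; every structure stays as optimised in the gas phase; a solvent model changes the energy alone; the barriers told here are electronic energies, all at B3LYP-D3(BJ)/def2-SVP. This step has a barrier of 4.2 kcal/mol in the gas phase and one of 4.8 kcal/mol in a conductor-like polarizable continuum model of toluene; that makes a shift of +0.6 kcal/mol. In the class as counted, 43 steps, the median shift of the barrier is +0.6 kcal/mol; eight of ten lie between +0.2 kcal/mol and +1.0 kcal/mol; this step is one of the counted; it lies within that span. As for a further step of this class, to get the barrier in the conductor-like model of toluene, add 0.6 kcal/mol to the one in the gas phase, the margin being 0.4 kcal/mol, the span's greatest distance from the median; the margin speaks of the shift alone and leaves open whether the continuum model is right; at 0.4 kcal/mol the margin is over half of the median's 0.6 kcal/mol: the rule says which way the barrier shifts rather than how far. Put to this step, the rule gives 4.2 kcal/mol plus 0.6 kcal/mol, or 4.8 kcal/mol: to the tenth the barrier computed in the conductor-like model of toluene; without the 0.6 kcal/mol of the rule the gap is 0.6 kcal/mol.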